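`CC(C)(C)[C:1]1=[C:7](C#N)[C@@H:8]2O[C@H:6]1[CH:5]=[CH:4]2`

Two groups sit on the double bond that is lost from the ring: C1 carries the tert-butyl group and C7 carries the cyano group. C1 is bonded to the bridgehead C6 and C7 to the bridgehead C8, and one oxygen atom links C6 and C8. A second double bond joins C4 and C5, with C4 attached to C8 and C5 attached to C6. The step as drawn is `CC(C)(C)[C:1]1=[C:7](C#N)[C@@H:8]2O[C@H:6]1[CH:5]=[CH:4]2>>CC(C)(C)[C:1]#[C:7]C#N.o1[cH:8][cH:4][cH:5][cH:6]1`. As drawn, from left to right, this step is a retro-Diels-Alder loss of an alkyne from a 7-oxanorbornadiene to a furan. C8-C7 and C6-C1 break, which leaves C1 and C7 joined by a triple bond and leaves C8, C4, C5, C6 and the oxygen atom in the five-membered furan ring.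

The forecaster reasoned that release of the bicyclic framework and the gain of the furan ring would favour one concerted path through a single transition state. The cyano group should stabilise charge or radical character developing at C7. The oxygen lone pair should stabilise the complementary positive character at C8. The tert-butyl group on C1 was thought to offer no such electronic help. The forecaster concluded that C8-C7 would lengthen ahead of C6-C1 within the same event. With the products strongly stabilised relative to the reactant, the transition state should lie roughly midway along the path. The barrier should be lowered by the release of the framework and the formation of the furan ring, and slightly by the cyano group.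

What follows is electronic energy at B3LYP-D3(BJ)/def2-SVP in the gas phase wherever nothing else is named, with each barrier counted from the minimum at the reactant end of the path. The charges are IAO charges and the bond orders are of Wiberg's kind, in the IAO basis. The atoms to follow on the climb are the bridgeheads C8 and C6 and their partners C7 and C1. 25% into the stretch of the path in which the bonds change, the electronic energy at B3LYP-D3(BJ)/def2-SVP in the gas phase stands at 23.9 kcal/mol above the minimum at the reactant end of the path; C8-C7 is 2.05 Å long (bond order 0.58), C6-C1 is 1.76 Å long (0.77).

Where does the transition state lie? The transition state lies at 47% of the stretch of the path in which the bonds change. The blind forecast that the transition state would be central does not hold: judged by how far the bond changes have come, the transition state is late.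

How high does it stand? The calculation gives a 39.0 kcal/mol barrier in electronic energy above the minimum at the reactant end of the path at ωB97M-V/def2-TZVP//B3LYP-D3(BJ)/def2-SVP in the gas phase. Beside it stands a 31.5 kcal/mol barrier in electronic energy above the minimum at the reactant end of the path at B3LYP-D3(BJ)/def2-SVP in the gas phase. The blind forecast of 27.0 kcal/mol for the barrier in electronic energy above the minimum at the reactant end of the path at B3LYP-D3(BJ)/def2-SVP in the gas phase came out 4.5 kcal/mol too low.

Do C8-C7 and C6-C1 change together or one after the other? C8-C7 is half changed at 34% of the stretch of the path in which the bonds change, and C6-C1 is half changed at 45% of that stretch. The blind forecast that C8-C7 would change before C6-C1 along the path has the numbers leaning in its favour: they put C8-C7 ahead, though not by enough on every measure for a firm call. On the shape of the path, the forecast that the path would run in one stage holds: along the path the bonds change in one stage.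

The descent brings the reader back to C8-C7 and C6-C1. 77% into the stretch of the path in which the bonds change, the electronic energy at B3LYP-D3(BJ)/def2-SVP in the gas phase stands at 24.0 kcal/mol above the minimum at the reactant end of the path; C8-C7 is 2.60 Å long (bond order 0.08), C6-C1 is 2.42 Å long (0.13). The point at 77% of that stretch is not the path's end: its energy stands 18.5 kcal/mol above the minimum at the product end of the path. The step has a 5.5 kcal/mol reaction energy in electronic energy between the minima at the two ends of the path at B3LYP-D3(BJ)/def2-SVP in the gas phase. The forecaster's guess that the products would be strongly stabilised relative to the reactant does not hold at this level: the step is uphill.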